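Which bonds have to be made and broken in `N[CH2:4][CH:3](O)[OH:5].[H]/[N:1]=[CH:6]\N>>O[CH:3]=[O:5].N[CH:6]([NH2:1])[CH2:4]N`, and how high is the barrier?

Two bonds have to be made in this step, C4-C6 and H5-N1, and two have to be broken, C3-C4 and O5-H5. The steps of its class are taken from two public data sets and computed anew: those in which the same pattern of bonds between the same elements forms, breaks and changes in order.

Now take the molecules one at a time. One partner is a two-carbon chain with two hydroxyl groups on one end and an amino group on the other. C3 bears a hydrogen and both hydroxyl groups, and one of those groups is O5 with H5 on it. C4 is a methylene carbon bearing the amino group. The other partner is formamidine. N1 carries one hydrogen and stands in a double bond to C6, and C6 bears a hydrogen and an amino group. That double bond is the one double bond in the reactants, and every species is drawn neutral.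

C3-C4 breaks and C4-C6 forms: the methylene carbon C4, with its amino group, passes from C3 to C6. O5-H5 breaks and H5-N1 forms: H5 passes from O5 to N1. C3-O5 rises to a double bond, and C6-N1 drops to a single bond. At the saddle point the reacting atoms C3, C4, C6, N1, H5 and O5 form a ring of six atoms. The amino groups on C4 and C6 and the other hydroxyl group on C3 are spectators, for no bond of theirs changes.

What comes out is formic acid, with the double bond C3-O5, and a two-carbon chain in which C6 now bears a hydrogen, two amino groups, one of them N1 with the former H5 on it, and the new bond to C4.

The geometries come from B3LYP-D3(BJ)/def2-SVP; the barriers, electronic energies in the gas phase, count from the separated molecules. This step's barrier reads 51.1 kcal/mol at B3LYP/def2-SVP and 43.9 kcal/mol at B3LYP-D3(BJ)/def2-SVP, a move by -7.2 kcal/mol. Eight of ten of the 130 steps of its class computed alike show a move between -8.1 kcal/mol and -5.5 kcal/mol, with a median of -6.7 kcal/mol: this step lies inside that span. The barrier at B3LYP/def2-SVP with the class's median added came within 1.4 kcal/mol of the barrier at B3LYP-D3(BJ)/def2-SVP in eight of ten or more of these steps: allow for as much on a next step of the class. For this step too the sum came within the allowance: 44.4 kcal/mol, 0.5 kcal/mol from its barrier at B3LYP-D3(BJ)/def2-SVP; without the median added the miss is 7.2 kcal/mol; this step is one of the 130 steps counted.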